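In `[CH2:3]=[N+:2](C)[N-:4]C(=O)c1ccccc1`, N2 carries a methyl group and a formal positive charge and is double-bonded to C3, a methylene end with two hydrogens and no other substituent. N4, next to N2, carries the formal negative charge and bears a carbonyl group with a phenyl ring on it. In `[CH:8]#[C:6]C`, C6 bears a methyl group and is triple-bonded to C8, the alkyne end with its hydrogen. The three atoms C3, N2 and N4 form a chain, and its two ends are the atoms that meet the alkyne.

The reaction as drawn is `C[N+:2](=[CH2:3])[N-:4]C(=O)c1ccccc1.C[C:6]#[CH:8]>>C[N:2]1[CH2:3][CH:8]=[C:6](C)[N:4]1C(=O)c1ccccc1`. The step drawn here, read from left to right, is a 1,3-dipolar cycloaddition of an azomethine imine to an alkyne.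

Two bonds form in the drawing. C3-C8 joins the methylene end to the alkyne end, and N4-C6 joins the nitrogen with the carbonyl group to the alkyne carbon with the methyl group. C3-N2 drops to a single bond. C8-C6, drawn as a triple bond in the alkyne, is drawn double in the product. The product as drawn has a five-membered ring. Going round it one meets N2, C3, C8, C6 and N4, and N4 closes back onto N2. Each methyl group stays on its atom, the carbonyl group stays on N4, and C8 keeps its hydrogen. N2 and N4 carry no formal charge in the product.

For the path between these structures, the level is B3LYP-D3(BJ)/def2-SVP in the gas phase, the energies are given in electronic energy and a barrier is counted from the complex of the two partners, unless something else is named. By bond order is meant the Wiberg bond order in the IAO basis. The pairs to watch are C3 with C8 and N4 with C6. In the calculation, the point at 2% of the stretch of the path in which the bonds change has an electronic energy at B3LYP-D3(BJ)/def2-SVP in the gas phase of 5.6 kcal/mol above the complex of the two partners, with 2.60 Å for C3-C8 (bond order 0.07), 2.76 Å for N4-C6 (0.05).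

Where does the transition state lie? 30% of the stretch of the path in which the bonds change lies before the transition state. The two forming bonds have made 26% of their change in bond order at the transition state, on average: by that measure (under 40% early, over 60% late) it is early; where it lies on the way, in per cent of the stretch, is another measure.

How high is that transition state? It comes with a barrier of 11.4 kcal/mol in electronic energy above the complex of the two partners at B3LYP-D3(BJ)/def2-SVP in the gas phase; beside it stands a barrier of 14.9 kcal/mol in electronic energy above the complex of the two partners at ωB97M-V/def2-TZVP//B3LYP-D3(BJ)/def2-SVP in the gas phase.

Which of the two new bonds has come further at the transition state? C3-C8 is further along than N4-C6 at the transition state.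

Do the two new bonds change together or one after the other? Along the path N4-C6 lags behind C3-C8. In the calculation, C3-C8 has made half of its change by 38% of the stretch of the path in which the bonds change, while N4-C6 has made half of its change by 64% of that stretch. Along the path the bonds change in one stage.

Then the same pairs again, C3 with C8 and N4 with C6: the point at 75% of the stretch of the path in which the bonds change has an electronic energy at B3LYP-D3(BJ)/def2-SVP in the gas phase of 16.9 kcal/mol below the complex of the two partners, with 1.56 Å for C3-C8 (bond order 0.94), 1.97 Å for N4-C6 (0.66). From the point at 75% of that stretch the energy has 35.8 kcal/mol yet to fall to the minimum at the product end of the path. The calculation gives the step a -52.7 kcal/mol reaction energy in electronic energy between the minima at the two ends of the path at B3LYP-D3(BJ)/def2-SVP in the gas phase.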